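Start with what the two paths share, and you will see the fork at once. Both begin from the same pair of molecules: the ketene `Br[C:3]([CH:5]=[C:10]=[O:4])=[O:7]` and the alkyne `C[C:1]#[CH:8]`. Both end in a six-membered ring with one oxygen in it. In each case the acyl oxygen O7 and the ketene carbon C10 are the two atoms that take on new partners, and nothing leaves: bromine stays on C3, and O4 stays on C10.

So where do the paths part? Look at the alkyne. C1 carries the methyl group and C8 carries a hydrogen. The alkyne can therefore meet the ketene in two ways. One way is this: `Br[C:3]([CH:5]=[C:10]=[O:4])=[O:7].C[C:1]#[CH:8]>>C[c:1]1[c:10](=[O:4])[cH:5][c:3](Br)[o:7][cH:8]1`. C10-C1 forms and O7-C8 forms, and you have the substituted carbon at ketene carbon path. The other way is this: `Br[C:3]([CH:5]=[C:10]=[O:4])=[O:7].C[C:1]#[CH:8]>>C[c:1]1[o:7][c:3](Br)[cH:5][c:10](=[O:4])[cH:8]1`. Now C10-C8 forms and O7-C1 forms, and you have the substituted carbon at acyl oxygen path.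

Three questions are open for you. How far has each new bond come at each transition state? How high is each barrier? Which orientation has the lower one?

Take the bonds, and note the convention for them: charges are IAO charges and bond orders are Wiberg bond orders in the IAO basis, at B3LYP-D3(BJ)/def2-SVP. Begin with the substituted carbon at ketene carbon path. C10-C1 has covered 35% of the way to its product bond order at the transition state of the substituted carbon at ketene carbon path, and O7-C8 has covered 15% of the way to its product bond order. Now turn to the substituted carbon at acyl oxygen path. C10-C8 has covered 47% of the way to its product bond order at the transition state of the substituted carbon at acyl oxygen path, and O7-C1 has covered 7% of the way to its product bond order.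

What barrier does each path have? The level is ωB97M-V/def2-TZVP//B3LYP-D3(BJ)/def2-SVP in the gas phase and the energies are given in electronic energy, unless something else is named; a barrier is counted from the separated molecules. On these terms, from the substituted carbon at ketene carbon path to the substituted carbon at acyl oxygen path the barrier in electronic energy above the separated molecules at ωB97M-V/def2-TZVP//B3LYP-D3(BJ)/def2-SVP in the gas phase goes down by 6.1 kcal/mol, from 26.0 kcal/mol to 19.9 kcal/mol. Here is the verdict: the substituted carbon at acyl oxygen path is favoured over the substituted carbon at ketene carbon path, of the paths computed.

Where do the two transition states differ? Ask where each one stands along its path. The transition state is early in both paths. Within each, which new bond is further on? At the transition state of the substituted carbon at ketene carbon path, C10-C1 is further along than O7-C8, and C10-C8 is further along than O7-C1 at the transition state of the substituted carbon at acyl oxygen path.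

Next, the acyl oxygen: the charge on O7 at the transition state of the substituted carbon at ketene carbon path, -0.38 e, is more positive than that at the transition state of the substituted carbon at acyl oxygen path, -0.41 e. What about the ketene carbon? The charge on C10 at the transition state of the substituted carbon at ketene carbon path, 0.42 e, and that at the transition state of the substituted carbon at acyl oxygen path, 0.41 e, are about the same. Then the alkyne carbons, one path at a time. The calculation has C8 with a charge of -0.04 e at the transition state of the substituted carbon at ketene carbon path, next to C1 with a charge of -0.06 e. Its rival shows C1 with a charge of 0.18 e at the transition state of the substituted carbon at acyl oxygen path, next to C8 with a charge of -0.23 e.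

And the two products? The reaction energy in electronic energy between the separate, relaxed molecules of the two sides at ωB97M-V/def2-TZVP//B3LYP-D3(BJ)/def2-SVP in the gas phase on the substituted carbon at ketene carbon path, -45.6 kcal/mol, is higher than that on the substituted carbon at acyl oxygen path, -47.7 kcal/mol.

Finally, how do the two barriers look at the level of the geometries? The barrier in electronic energy above the separated molecules at B3LYP-D3(BJ)/def2-SVP in the gas phase on the substituted carbon at ketene carbon path, 17.9 kcal/mol, is higher than that on the substituted carbon at acyl oxygen path, 12.3 kcal/mol.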